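`O[C:3](O)=[O:7].C[C:2](N)=[CH2:4]`

The bonds to be made are C4-C3 and C2-O7, and the bonds to be reduced from double to single are C2-C4 and C3-O7, in the reaction `O[C:3](O)=[O:7].C[C:2](N)=[CH2:4]>>C[C:2]1(N)[O:7][C:3](O)(O)[CH2:4]1`. A carbon-carbon bond forms, a carbon-oxygen bond forms, a carbon-carbon double bond becomes a single bond and a carbon-oxygen double bond becomes a single bond: this step and the other members of its class, steps that start from two molecules, taken from a public data set and computed anew, share this pattern of bonds. The sorting looks at the changing bonds and at which of them share an atom, at nothing beyond in the molecules; the members hold up to 10 non-hydrogen atoms. One partner is carbonic acid, `[O:7]=[C:3](O)O`: its central carbon, C3, carries two hydroxyl groups and is double-bonded to O7. The other partner is an enamine, `[CH2:4]=[C:2](C)N`, in which C2 carries a methyl group and an amino group and is double-bonded to the methylene carbon C4. The new bond C4-C3 joins the methylene end of the enamine to the central carbon of the acid. The new bond C2-O7 joins the carbon that bears the amino group to the doubly bonded oxygen of the acid. C2-C4 drops to a single bond, and C3-O7 drops to a single bond. At the saddle point the reacting atoms C2, C4, C3 and O7 form a ring of four atoms. Neither reactant holds a ring. The product, `C[C:2]1(N)[CH2:4][C:3](O)(O)[O:7]1`, holds a four-membered ring of three carbon atoms and one oxygen atom, in which C2 bears the methyl and amino groups and C3 bears the two hydroxyl groups. Barriers from the separated molecules, in electronic energy, in the gas phase, on geometries optimised at B3LYP-D3(BJ)/def2-SVP. -1.9 kcal/mol: by so much this step's barrier moves from M06-2X/def2-TZVP, 34.2 kcal/mol, to ωB97M-V/def2-TZVP, 32.3 kcal/mol. The 193 steps of its class computed alike show -1.5 kcal/mol in the median for that change, eight of ten between -2.3 kcal/mol and -0.9 kcal/mol: this step lies inside that span. What carries over to a next step computed alike is the barrier at M06-2X/def2-TZVP plus the class's median, with an allowance of 0.8 kcal/mol, as an estimate of the barrier at ωB97M-V/def2-TZVP: the sum lay that near in eight of ten or more of the steps counted. 1.9 kcal/mol is this step's miss with nothing added, 0.4 kcal/mol its miss with the median added (34.2 kcal/mol gives 32.7 kcal/mol, against 32.3 kcal/mol at ωB97M-V/def2-TZVP); the second is within the allowance. This step belongs to the 193 steps counted.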